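The groups at the reacting atoms can be read off the drawing, `C[N+:8](=[CH2:9])[C-:2](C(F)(F)F)[C:6](C1CC1)=[O:7]>>C[N:8]1[CH2:9][O:7][C:6](C2CC2)=[C:2]1C(F)(F)F`: in the reactant, C2 carries a formal negative charge and a trifluoromethyl group, C6 is a carbonyl carbon bearing a cyclopropyl group, and N8 carries a formal positive charge and a methyl group. As drawn, from left to right, this step is a ring closure of an acyl azomethine ylide to a 4-oxazoline. C9 is a methylene end, doubly bonded to N8. N8 links it to C2, C2 is bonded to C6, and O7 is the carbonyl oxygen on C6. These five atoms make an open chain in the reactant, with C9 and O7 at its two ends. C9-O7 forms between the methylene carbon and the carbonyl oxygen. N8-C9 drops to a single bond, C6-O7 drops to a single bond, and C2-C6 rises to a double bond. The product is a neutral five-membered ring in which C9 now bears both N8 and O7, and the formal charges of the reactant are gone. Counted from the reactant at its lowest located minimum: electronic energies, gas phase, geometries from B3LYP-D3(BJ)/def2-SVP throughout. At B3LYP/def2-SVP this step's barrier is 4.1 kcal/mol, at B3LYP-D3(BJ)/def2-SVP 4.0 kcal/mol: a move by -0.1 kcal/mol. The 55 steps of its class computed alike show -0.1 kcal/mol in the median for that change, eight of ten between -0.8 kcal/mol and +0.4 kcal/mol: this step lies inside that span. Between B3LYP/def2-SVP and B3LYP-D3(BJ)/def2-SVP the class's median move is small, -0.1 kcal/mol: on a next step of this class computed alike it is the allowance that counts: 0.7 kcal/mol around the barrier at B3LYP/def2-SVP with the median added, as in eight of ten or more of these steps. Taken as it is, this step's barrier at B3LYP/def2-SVP misses the one at B3LYP-D3(BJ)/def2-SVP by 0.1 kcal/mol; counting the median in, the sum is 4.0 kcal/mol, the distance 0.0 kcal/mol: within the allowance. This step is itself among the 55 steps counted.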